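What bonds change on the two paths by which the four-membered lactone `COc1cccc([C@:8]2(C(F)(F)F)[CH2:4][C:2](=O)[O:7]2)c1` can fragment, loss of a ketene and loss of carbon dioxide, how high is each barrier, and which path does the calculation favour?

C8 carries the trifluoromethyl group and an aryl ring with a methoxy group in the meta position, and within the ring it is bonded to O7 and to C4. C4 is the ring methylene, set between C8 and the carbonyl carbon C2. C2 is bonded to O7, and this link completes the ring. The carbonyl oxygen stays on C2 on both paths, and the trifluoromethyl group and the aryl ring stay on C8.

The molecule can come apart across either pair of opposite ring edges. The ketene path is `COc1cccc([C@:8]2(C(F)(F)F)[CH2:4][C:2](=O)[O:7]2)c1>>COc1cccc([C:8](C(F)(F)F)=[O:7])c1.O=[C:2]=[CH2:4]`. On it C4-C8 breaks and O7-C2 breaks, while C4-C2 rises to a double bond and C8-O7 rises to a double bond. The fragments are the trifluoromethyl ketone `COc1cccc(C(=O)C(F)(F)F)c1` and ketene `C=C=O`. The carbon dioxide path is `COc1cccc([C@:8]2(C(F)(F)F)[CH2:4][C:2](=O)[O:7]2)c1>>COc1cccc([C:8](C(F)(F)F)=[CH2:4])c1.O=[C:2]=[O:7]`. On it C4-C2 breaks and C8-O7 breaks, while C4-C8 rises to a double bond and O7-C2 rises to a double bond. The fragments are the alkene `C=C(c1cccc(OC)c1)C(F)(F)F` and carbon dioxide `O=C=O`. Each of the four ring bonds thus breaks on one path and rises to a double bond on the other.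

The forecaster reasoned that carbon dioxide would be an exceptionally stable fragment. The forecaster reasoned that forming it beside a substituted alkene would release a great deal of energy, and that this release would pull the transition state down. The forecaster judged that a cumulene and a trifluoromethyl ketone with a weakened carbonyl would give the ketene path a smaller driving force. The barrier of that path was expected to ride higher as a consequence. The forecaster argued that the aryl ring on C8 would stabilize partial positive character there, and that the trifluoromethyl group on that carbon would oppose it somewhat. The forecaster expected that the loss of carbon dioxide would have the lower barrier. The forecaster guessed a size for the gap as well.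

Unless something else is named, an energy here is an electronic energy at ωB97M-V/def2-TZVP on geometries from B3LYP-D3(BJ)/def2-SVP in the gas phase, and a barrier is counted from the reactant at its lowest located minimum. As to the order of the two barriers, the blind forecast that the loss of carbon dioxide path would have the lower barrier holds: the barrier in electronic energy above the reactant at its lowest located minimum at ωB97M-V/def2-TZVP//B3LYP-D3(BJ)/def2-SVP in the gas phase on the loss of a ketene path, 59.7 kcal/mol, is higher than that on the loss of carbon dioxide path, 45.9 kcal/mol. The blind forecast of 14.0 kcal/mol for the gap by which the loss of carbon dioxide path would lie below the other, both barriers taken in electronic energy above the reactant at its lowest located minimum at ωB97M-V/def2-TZVP//B3LYP-D3(BJ)/def2-SVP in the gas phase, came out 0.2 kcal/mol too large, which counts as a hit.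

The next question is the geometry of each transition state. By bond order is meant the Wiberg bond order in the IAO basis, at B3LYP-D3(BJ)/def2-SVP. Along the ketene path the optimised structure has lengths of 2.34 Å for C4-C8 and 1.72 Å for O7-C2 at the transition state of the loss of a ketene path. There, C4-C8 stands at 69% of its change in bond order, and O7-C2 stands at 52% of its change in bond order. The carbon dioxide path has lengths of 1.72 Å for C4-C2 and 2.25 Å for C8-O7 at the transition state of the loss of carbon dioxide path. For the bond orders, C4-C2 stands at 33% of its change in bond order, and C8-O7 stands at 83% of its change in bond order.

Setting the two paths side by side, the loss of carbon dioxide path is favoured over the loss of a ketene path, of the paths computed, and the barrier in electronic energy above the reactant at its lowest located minimum at ωB97M-V/def2-TZVP//B3LYP-D3(BJ)/def2-SVP in the gas phase of the loss of carbon dioxide path lies 13.8 kcal/mol below that of the loss of a ketene path.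

Position along each path comes next. The transition state of the loss of a ketene path is late, and the transition state of the loss of carbon dioxide path is central. At the transition state of the loss of carbon dioxide path, C8-O7 is further along than C4-C2. The two product sides are the next point of contrast. The reaction energy in electronic energy between the separate, relaxed molecules of the two sides at ωB97M-V/def2-TZVP//B3LYP-D3(BJ)/def2-SVP in the gas phase on the loss of carbon dioxide path, -8.6 kcal/mol, is lower than that on the loss of a ketene path, 32.0 kcal/mol. As a last comparison, the barrier in electronic energy above the reactant at its lowest located minimum at B3LYP-D3(BJ)/def2-SVP in the gas phase on the loss of carbon dioxide path, 37.4 kcal/mol, is lower than that on the loss of a ketene path, 52.3 kcal/mol.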